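The question: which bonds differ between the two sides of `CO[B:2](OC)[CH2:5][C:7](C(C)(C)C)=[O:6]>>CO[B:2](OC)[O:6][C:7](C(C)(C)C)=[CH2:5]`, and how does this step stand in its class? On the left, B2 carries two methoxy groups and C5, a methylene carbon with two hydrogens. C5 is joined to C7, the carbonyl carbon, and C7 bears the double-bonded O6 and a tert-butyl group. As drawn, from left to right, this step is a 1,3-shift of boron from carbon to oxygen in an alpha-boryl ketone. The left-hand molecule is a ketone with a dimethoxyboryl group on its alpha carbon, C5. The right-hand molecule is a borate ester of an enol: B2 is bound to three oxygens, the two of its methoxy groups and O6, and it has no carbon partner. O6 links B2 to C7, and C7 carries the tert-butyl group and a terminal methylene, C5. Of the two carbons of the enol unit, C7 holds the oxygen and C5 holds the two hydrogens. On the product side B2-O6 is the new bond, and B2-C5 is gone. C5-C7 rises to a double bond. C7-O6 drops to a single bond. Each reaction energy is taken between the reactant and the product, each at its lowest located minimum; electronic energies in the gas phase are used throughout; the geometries come from B3LYP-D3(BJ)/def2-SVP and stay the same at both levels. For this step the calculation gives a reaction energy of -14.2 kcal/mol at M06-2X/def2-TZVP and of -10.8 kcal/mol at ωB97M-V/def2-TZVP; the shift is +3.4 kcal/mol. In this class, with 68 steps counted, shifts run from +2.5 kcal/mol to +3.6 kcal/mol in eight cases of ten, with a median of +2.8 kcal/mol; this step, one of those counted, lies inside that span. On a further step of the class, the reaction energy at ωB97M-V/def2-TZVP is estimated as the one at M06-2X/def2-TZVP plus 2.8 kcal/mol, with a margin of 0.8 kcal/mol (how far the span above reaches from its median); what the margin covers is the shift's spread among the counted steps, not the error of either level. This step by the rule: -14.2 kcal/mol plus 2.8 kcal/mol comes to -11.4 kcal/mol; at ωB97M-V/def2-TZVP the calculation gives -10.8 kcal/mol, 0.6 kcal/mol away, inside the margin.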